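`C[C:7]1=[CH:2]C[CH:5]=[CH:1]1.FC(F)(F)[CH:9]=[O:4]>>C[C:7]1=[CH:1][C@H:5]2C[C@@H:2]1[O:4][C@H:9]2C(F)(F)F`

`N#C[C:7]1=[CH:2]C[CH:5]=[CH:1]1.FC(F)(F)[CH:9]=[O:4]>>N#C[C:7]1=[CH:1][C@H:5]2C[C@@H:2]1[O:4][C@H:9]2C(F)(F)F`

The two reactions drawn here belong to one class: read from left to right, each is a hetero-Diels-Alder reaction of a diene with a heterodienophile.

One group separates the two reactions: the substituent on C7, a methyl group in the methyl member and a cyano group in the cyano member. In each, the diene is a cyclopentadiene ring bearing this group, with double bonds at C7-C2 and C5-C1 and a methylene carbon linking C2 to C5. The heterodienophile in both is trifluoroacetaldehyde, with a carbonyl group joining C9 to O4 and a trifluoromethyl group on C9. Two bonds form, C5-C9 and C2-O4, and no bond breaks as drawn. C9-O4 drops to a single bond, as do C5-C1 and C7-C2, and C1-C7 rises to a double bond. C2 and C5 are the ends of the diene, C7 and C1 its inner carbons. The changed group thus sits on an inner carbon: C7 takes part in neither new bond, and it is directly bonded to C2, which gains the new bond to O4. Each product is a bridged bicyclic ether: a six-membered ring of C5, C1, C7, C2, O4 and C9, spanned between C2 and C5 by the methylene carbon, with the methyl or cyano group on C7 and the trifluoromethyl group on C9.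

A barrier means, for both members, the height above the separated molecules; electronic energy and the gas phase apply to every barrier here; each structure is the one optimised at B3LYP-D3(BJ)/def2-SVP, whatever the level of its energy; two barriers that lie 1.0 kcal/mol or less apart count as too close to call.

For the methyl member the barrier at M06-2X/def2-TZVP is 10.5 kcal/mol, for the cyano member it is 13.6 kcal/mol; the gap is 3.1 kcal/mol, and the lower barrier is the methyl member's.

The methyl member's barrier stands at 10.0 kcal/mol and the cyano member's at 13.1 kcal/mol at ωB97M-V/def2-TZVP; the methyl member's is the lower by 3.1 kcal/mol.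

Set against M06-2X/def2-TZVP, ωB97M-V/def2-TZVP moves the methyl member's barrier by -0.5 kcal/mol and the cyano member's by -0.5 kcal/mol: taken as the cyano member's barrier less the methyl member's, the gap is +3.1 kcal/mol before the change and after, the same to the tenth.

With 527 pairs of 530 reactions of this class counted, a barrier's move has a median size of 0.5 kcal/mol, a gap's move one of 0.2 kcal/mol, and eight of ten gaps move by no more than 0.4 kcal/mol; where the gap is called at M06-2X/def2-TZVP, in 379 pairs, the order holds at ωB97M-V/def2-TZVP in 361, turns in none and is too close to call in 18; this pair is among those counted.

If a further pair of this class is in question, take the gap at M06-2X/def2-TZVP as the estimate of the gap at ωB97M-V/def2-TZVP, usually to within 0.4 kcal/mol; a barrier by itself moves by 0.5 kcal/mol in the median, at least twice as far as a gap (0.2 kcal/mol); these numbers leave aside how near either level comes to the truth.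

For this pair the gap's move is 0.0 kcal/mol: within the 0.4 kcal/mol that covers eight cases of ten; the order of the two holds, with the methyl member the lower at M06-2X/def2-TZVP as at ωB97M-V/def2-TZVP.

How often such an estimate holds was counted on some computed cases of the class; for further cases it may hold less often.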